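How high is the barrier of this step, when one saddle point seems to carry so many numbers?

Let us start with the drawing: `O=c1o[cH:6][cH:8][cH:7][cH:9]1.COC(=O)[C:2](NC(C)=O)=[CH2:5]>>COC(=O)[C@:2]1(NC(C)=O)[C@H:6]2OC(=O)[C@H:9]([CH:7]=[CH:8]2)[CH2:5]1`. On the alkene, C2 carries both the methyl ester and the acetamido group, and C5 is a bare methylene end. In the six-membered ring, C6 sits next to the ring oxygen and C9 sits next to the ring carbonyl carbon, with C8 and C7 between them. C9-C5 and C6-C2 are the new bonds. C5-C2 drops to a single bond, and C7-C8 rises to a double bond.

As drawn, from left to right, this step is a Diels-Alder reaction of a 2-pyrone with an alkene.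

The forecaster reasoned that this ring would be a poor diene. It reasoned that the ring delocalization would have to be surrendered as the ring carbons pyramidalized. The ester was expected to help, while the acetamido group was expected to dampen that help. The forecaster also judged that the new quaternary center at C2 would add to the barrier. For the reaction energy, the forecaster reasoned that trading two pi bonds for two sigma bonds would pay well. It expected the lost delocalization and the new bicyclic bridge to claw back part of that gain.

Now for the numbers. For everything below, energies are given in electronic energy at ωB97M-V/def2-TZVP//B3LYP-D3(BJ)/def2-SVP in the gas phase, unless something else is named, and a barrier is counted from the separated molecules. The calculation arrives at a barrier in electronic energy above the separated molecules at ωB97M-V/def2-TZVP//B3LYP-D3(BJ)/def2-SVP in the gas phase that comes to 21.7 kcal/mol. The blind forecast of 24.0 kcal/mol for the barrier in electronic energy above the separated molecules at ωB97M-V/def2-TZVP//B3LYP-D3(BJ)/def2-SVP in the gas phase was 2.3 kcal/mol too high.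

That is the bare electronic figure, and the other kinds of energy come next. With the zero-point term included, the saddle point has a barrier in electronic energy with zero-point energy above the separated molecules at ωB97M-V/def2-TZVP//B3LYP-D3(BJ)/def2-SVP in the gas phase that comes to 22.7 kcal/mol. Enthalpy comes next, with a barrier in enthalpy above the separated molecules at ωB97M-V/def2-TZVP//B3LYP-D3(BJ)/def2-SVP in the gas phase that comes to 22.2 kcal/mol. Going from electronic energy to enthalpy at B3LYP-D3(BJ)/def2-SVP in the gas phase moves the barrier, counted from the separated molecules, by 0.5 kcal/mol, which counts as about the same. The step to free energy gives a barrier in free energy (harmonic, 1 atm) above the separated molecules at ωB97M-V/def2-TZVP//B3LYP-D3(BJ)/def2-SVP in the gas phase that comes to 36.8 kcal/mol. A different treatment of the low modes gives a barrier in free energy (low modes after Grimme, 1 atm) above the separated molecules at ωB97M-V/def2-TZVP//B3LYP-D3(BJ)/def2-SVP in the gas phase that comes to 37.2 kcal/mol.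

The standard state of a free energy for dissolved molecules is a fixed reference concentration of each species, in place of a fixed reference pressure. Keeping the harmonic treatment, that choice gives a barrier in free energy (harmonic, 1 M) above the separated molecules at ωB97M-V/def2-TZVP//B3LYP-D3(BJ)/def2-SVP in the gas phase that comes to 34.9 kcal/mol. With both choices in place, the figure is a barrier in free energy (low modes after Grimme, 1 M) above the separated molecules at ωB97M-V/def2-TZVP//B3LYP-D3(BJ)/def2-SVP in the gas phase that comes to 35.3 kcal/mol.

Now keep the geometries and change the method instead. On the geometries optimised at B3LYP-D3(BJ)/def2-SVP, the saddle point's and those of the minima on both sides, the barrier in electronic energy above the separated molecules in the gas phase comes to 14.2 kcal/mol at B3LYP-D3(BJ)/def2-SVP, 14.4 kcal/mol at B3LYP-D3(BJ)/6-31G(d), 18.3 kcal/mol at ωB97X-D/def2-SVP and 21.7 kcal/mol at ωB97M-V/def2-TZVP. Seen from the geometry's own level, going from B3LYP-D3(BJ)/def2-SVP to B3LYP-D3(BJ)/6-31G(d)//B3LYP-D3(BJ)/def2-SVP, in electronic energy in the gas phase, moves the barrier, counted from the separated molecules, by 0.2 kcal/mol, which counts as about the same. In the same way, going from B3LYP-D3(BJ)/def2-SVP to ωB97X-D/def2-SVP//B3LYP-D3(BJ)/def2-SVP, in electronic energy in the gas phase, raises the barrier, counted from the separated molecules, by 4.1 kcal/mol.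

Last come the solvent models. Going from the gas phase to a conductor-like polarizable continuum model of acetonitrile at B3LYP-D3(BJ)/def2-SVP, in electronic energy, moves the barrier, counted from the separated molecules, by 0.4 kcal/mol, which counts as about the same. Going from the gas phase to the SMD (solvation model based on density) continuum model of acetonitrile at B3LYP-D3(BJ)/def2-SVP, in electronic energy, moves the barrier, counted from the separated molecules, by 0.0 kcal/mol, which counts as about the same. Going from the gas phase to a conductor-like polarizable continuum model of toluene at B3LYP-D3(BJ)/def2-SVP, in electronic energy, moves the barrier, counted from the separated molecules, by 0.3 kcal/mol, which counts as about the same. Going from the gas phase to the SMD (solvation model based on density) continuum model of toluene at B3LYP-D3(BJ)/def2-SVP, in electronic energy, moves the barrier, counted from the separated molecules, by 0.5 kcal/mol, which counts as about the same.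

So where does the step lead? The step ends with a reaction energy in electronic energy between the separate, relaxed molecules of the two sides at ωB97M-V/def2-TZVP//B3LYP-D3(BJ)/def2-SVP in the gas phase that comes to -26.0 kcal/mol. The blind forecast of -21.0 kcal/mol for the reaction energy in electronic energy between the separate, relaxed molecules of the two sides at ωB97M-V/def2-TZVP//B3LYP-D3(BJ)/def2-SVP in the gas phase was 5.0 kcal/mol too high. The path shows a reaction energy in electronic energy between the minima at the two ends of the path at ωB97M-V/def2-TZVP//B3LYP-D3(BJ)/def2-SVP in the gas phase that comes to -12.5 kcal/mol. The geometry's own level has a reaction energy in electronic energy between the minima at the two ends of the path at B3LYP-D3(BJ)/def2-SVP in the gas phase that comes to -3.6 kcal/mol.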